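Which bonds have to be made and which broken can be read from the drawn reaction, `[F:6][C:3][F:4].COC(C)(C)[C:1]#[CH:5]>>COC(C)(C)[C:1]1=[CH:5][C:3]1([F:6])[F:4]`. The step drawn here, read from left to right, is an addition of a singlet carbene to an alkyne (a cyclopropene forms). Two bonds have to be made, C3-C5 and C3-C1, and the drawing has none that breaks. The carbene is difluorocarbene, `[F:6][C:3][F:4]`: its carbon C3 carries the two fluorine atoms F6 and F4 and has nothing else on it. The alkyne, `[CH:5]#[C:1]C(C)(C)OC`, is a terminal one, with its triple bond between C1 and C5. C5 is the open end and bears a single hydrogen. C1 is the inner end and bears a carbon that holds two methyl groups and a methoxy group. New in the product is a three-membered ring of C1, C5 and C3, in which C5-C1 is now a double bond and C3 is a ring carbon bearing both fluorines. Both barriers are electronic energies in the gas phase, counted from the separated molecules, on geometries from B3LYP-D3(BJ)/def2-SVP. At B3LYP-D3(BJ)/def2-SVP this step's barrier is 4.9 kcal/mol, at B3LYP-D3(BJ)/def2-TZVP 7.9 kcal/mol: a move by +3.0 kcal/mol. Computed alike, 112 steps of its class show a median move of +2.9 kcal/mol; eight of ten are found in the span from +2.1 kcal/mol to +3.5 kcal/mol: this step lies inside that span. For a next step computed alike expect the barrier at B3LYP-D3(BJ)/def2-TZVP within 0.8 kcal/mol of its barrier at B3LYP-D3(BJ)/def2-SVP plus the class's median: eight of ten or more of the counted steps lay inside. With nothing added this step's barriers at B3LYP-D3(BJ)/def2-SVP and at B3LYP-D3(BJ)/def2-TZVP lie 3.0 kcal/mol apart; the median puts the sum at 7.8 kcal/mol, a distance of 0.1 kcal/mol: within the allowance. This step belongs to the 112 steps counted.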